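`c1cccc2nc(sc12)CSc1n[c:4](cc(n1)C)[Cl:9].c1ccc[c:7](c1)[O-:5]`

The ring carbon C4 of the substrate bears Cl9 and has a ring nitrogen as one neighbour and a ring carbon with one hydrogen as the other, while the phenoxide carries its negative charge on O5, which is bonded to the phenyl carbon C7: `c1cccc2nc(sc12)CSc1n[c:4](cc(n1)C)[Cl:9].c1ccc[c:7](c1)[O-:5]>>c1ccc[c:7]([O:5][c:4]2cc(C)nc(SCc3sc4ccccc4n3)n2)c1.[Cl-:9]`. The ring of the substrate has six atoms, two of them nitrogen. The ring carbon between these two nitrogens bears a sulfur atom, which links on through a methylene group to a fused ring system, and a further ring carbon bears a methyl group. As drawn, C4-O5 forms and C4-Cl9 breaks, and Cl9 leaves as chloride. As drawn, the step is an attack of an anion on a halogen-bearing aromatic carbon.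

The forecaster reasoned that C4 would be strongly activated. It thought that both ring nitrogens could take up negative charge. The forecaster expected chloride to be a good leaving group. The forecaster reasoned that the barrier would include the loss of the contacts that bind the two partners. It argued that the charge spread over the phenoxide would have to be concentrated into the ring at the saddle point. The forecaster expected the reaction to release energy, which should place the transition state on the early-to-central side. It expected C4-Cl9 to be stretched there. It expected C4-O5 to be substantially formed there and well above its final length.

Two lengths give the scale: the computation yields C4-Cl9 at 1.74 Å at the path's start and C4-O5 at 1.36 Å at the path's end. The transition state itself shows lengths of 1.89 Å for C4-O5 and 1.77 Å for C4-Cl9 at the transition state. The guess of 1.91 Å for C4-O5 is 0.02 Å longer than the calculated value. For the bond to chlorine, the forecast of 2.02 Å for C4-Cl9 is 0.25 Å longer than the calculated value. GFN2-xTB provided the Wiberg bond orders and the charges. The computed saddle point shows a C4-O5 bond order of 0.40 in the transition state and a C4-Cl9 bond order of 0.91. On the phenoxide side stands a C7-O5 bond order of 1.22. Which partner gives electrons? The phenoxide has given up charge at the transition state, and the substrate has taken up charge at the transition state.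

Now the energies. Both geometries and energies were computed with the neural network potential OrbMol v2. The measure is gas-phase free energy (298 K, 1 atm, low modes after Grimme), from the partners' complex, unless said otherwise. How high is the step? The climb comes out as a barrier of 9.4 kcal/mol. The blind guess of 13.0 kcal/mol for the barrier lies 3.6 kcal/mol over the calculated value. Where does the step finish? For the overall change the calculation returns a reaction energy that comes to -23.6 kcal/mol from start to end of the path, the products lying together as one complex. The path started from one initial conformer. The potential was built to copy ωB97M-V with def2-TZVPD. A correction fitted to DFT on related steps lowered the energy of the saddle point by three tenths of a kcal/mol.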